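Which groups sit on the reacting atoms? In `[CH2:5]=[O+:3][O-:4]` the methylene carbon C5 is doubly bonded to O3, which bears the formal positive charge, and O3 is bonded to O4, which bears the formal negative charge. In `CC[C:6](C=O)=[CH2:8]` C6 carries an ethyl group and an aldehyde group, while C8 is an unsubstituted methylene end.

What must happen to reach `CC[C@@:6]1(C=O)[CH2:5][O:3][O:4][CH2:8]1`? C5-C6 forms and O4-C8 forms. C5-O3 drops to a single bond, and C6-C8 drops to a single bond. The product is a five-membered ring with two adjacent oxygen atoms. The transition state is endo, with the enal s-trans.

How high would one place the saddle point from the structures alone? The forecaster reasoned that the conjugated alkene and the reactive three-atom partner should interact strongly from early on. It reasoned that the approach would cost little distortion, so the barrier was expected to be small and positive. The reaction energy was expected to be very negative, since the forecaster thought that two sigma bonds would replace two pi bonds. It thought that the weak bond between the ring oxygens should limit the gain.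

An energy needs its convention: barriers are counted from the separated molecules; unless something else is named they are given in electronic energy, in the gas phase, at ωB97M-V/def2-TZVP//B3LYP-D3(BJ)/def2-SVP. For this saddle point the calculation finds a barrier of -4.3 kcal/mol in electronic energy above the separated molecules at ωB97M-V/def2-TZVP//B3LYP-D3(BJ)/def2-SVP in the gas phase. The blind forecast of 4.0 kcal/mol for the barrier in electronic energy above the separated molecules at ωB97M-V/def2-TZVP//B3LYP-D3(BJ)/def2-SVP in the gas phase was 8.3 kcal/mol too high. On the energy of the whole step, the blind forecast of -55.0 kcal/mol for the reaction energy in electronic energy between the separate, relaxed molecules of the two sides at ωB97M-V/def2-TZVP//B3LYP-D3(BJ)/def2-SVP in the gas phase was 10.0 kcal/mol too high.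

What does the kind of energy do to this number? With the vibrational ground state included there is a barrier of -2.7 kcal/mol in electronic energy with zero-point energy above the separated molecules at ωB97M-V/def2-TZVP//B3LYP-D3(BJ)/def2-SVP in the gas phase. The enthalpy of activation is the difference in enthalpy between the saddle point and the starting molecules, thermal terms included. Here it comes out as a barrier of -3.3 kcal/mol in enthalpy above the separated molecules at ωB97M-V/def2-TZVP//B3LYP-D3(BJ)/def2-SVP in the gas phase. Next comes a barrier of 9.2 kcal/mol in free energy (harmonic, 1 atm) above the separated molecules at ωB97M-V/def2-TZVP//B3LYP-D3(BJ)/def2-SVP in the gas phase. Treating the low modes differently yields a barrier of 9.5 kcal/mol in free energy (low modes after Grimme, 1 atm) above the separated molecules at ωB97M-V/def2-TZVP//B3LYP-D3(BJ)/def2-SVP in the gas phase. The other standard state leaves a barrier of 7.3 kcal/mol in free energy (harmonic, 1 M) above the separated molecules at ωB97M-V/def2-TZVP//B3LYP-D3(BJ)/def2-SVP in the gas phase.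

What do other levels give? On the geometries optimised at B3LYP-D3(BJ)/def2-SVP, the saddle point's and those of the minima on both sides, the barrier in electronic energy above the separated molecules in the gas phase comes to -7.7 kcal/mol at B3LYP-D3(BJ)/def2-SVP, -2.1 kcal/mol at B3LYP/6-31G(d), -7.8 kcal/mol at B3LYP-D3(BJ)/6-31G(d), -5.2 kcal/mol at PBE0-D3(BJ)/def2-TZVP and -4.3 kcal/mol at ωB97M-V/def2-TZVP. One of these steps deserves its own line: in electronic energy in the gas phase, the change from B3LYP-D3(BJ)/def2-SVP to B3LYP/6-31G(d)//B3LYP-D3(BJ)/def2-SVP raises the barrier, counted from the separated molecules, by 5.6 kcal/mol.

And a surrounding medium? For acetonitrile, going from the gas phase to the SMD (solvation model based on density) continuum model of acetonitrile at B3LYP-D3(BJ)/def2-SVP, in electronic energy, raises the barrier, counted from the separated molecules, by 1.7 kcal/mol. For toluene, going from the gas phase to the SMD (solvation model based on density) continuum model of toluene at B3LYP-D3(BJ)/def2-SVP, in electronic energy, moves the barrier, counted from the separated molecules, by 0.7 kcal/mol, which counts as about the same.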